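Four paths leave from the same two molecules, and what differs between them is where the new bonds go and by which name each path goes. Here are the two, with their reacting atoms labelled: `CO[c:6]1[cH:4][cH:5]o[cH:1]1` and `C/[N:3]=[CH:9]/C1OCCO1`. Take the ring molecule. It has five ring atoms, one of them oxygen, and the methoxy group stands on C6. C1 and C5 are the two carbons bonded to the ring oxygen, and C1 is also bonded to C6. Now take the partner. It carries the double bond C9-N3, with a methyl group on N3 and a dioxolane ring on C9.

What can that double bond do across the ring? Its two ends can bond to C1 and C5, and there are two ways of pairing them. In the para paths, drawn here as `CO[c:6]1[cH:4][cH:5]o[cH:1]1.C/[N:3]=[CH:9]/C1OCCO1>>CO[C:6]1=[CH:4][C@H:5]2O[C@@H:1]1[N:3](C)[C@@H:9]2C1OCCO1`, C5-C9 and C1-N3 form. In the meta paths, drawn here as `CO[c:6]1[cH:4][cH:5]o[cH:1]1.C/[N:3]=[CH:9]/C1OCCO1>>CO[C:6]1=[CH:4][C@@H:5]2O[C@H:1]1[C@@H:9](C1OCCO1)[N:3]2C`, C1-C9 and C5-N3 form. Look at C1, the carbon beside the methoxy-bearing C6: N3 lands on it in the para paths, C9 in the meta paths. Each pairing then goes under two names, endo and exo, with the same two bonds formed. That gives you exo para, endo para, exo meta and endo meta.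

What happens to the rest of the skeleton? On every path C4-C6 rises to a double bond, while C1-C6, C4-C5 and C9-N3 drop to single bonds. At each transition state the reacting atoms form a ring of six atoms. In the product, three bridges link C1 and C5: the ring oxygen, the pair C4 and C6, and the new pair N3 and C9.

Two terms for what comes next: by bond order is meant the Wiberg bond order in the IAO basis, by charge the IAO charge, at B3LYP-D3(BJ)/def2-SVP. You now have three open questions. How far have the new bonds come at each transition state? How high is each barrier? What does N3 carry in charge at each transition state?

Start with the endo meta path, where the optimised structure has 1.95 Å for C1-C9 and 2.17 Å for C5-N3 at the transition state of the endo meta path. Which of the two new bonds has come further? At the transition state of the endo meta path, C5-N3 is less advanced than C1-C9. Turn to its exo partner, where the calculation finds 1.97 Å for C1-C9 and 2.09 Å for C5-N3 at the transition state of the exo meta path. On the para side, the saddle point of the endo path shows 1.97 Å for C5-C9 and 2.14 Å for C1-N3 at the transition state of the endo para path. Its exo partner shows 2.02 Å for C5-C9 and 2.08 Å for C1-N3 at the transition state of the exo para path. And where do these structures sit along their paths? The transition state is central in all four paths.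

Now the heights. Here the level is ωB97M-V/def2-TZVP//B3LYP-D3(BJ)/def2-SVP in the gas phase, energies are told in electronic energy and a barrier is measured from the separated molecules, save where something else is named. For the endo meta path you get a barrier on the endo meta path of 21.4 kcal/mol in electronic energy above the separated molecules at ωB97M-V/def2-TZVP//B3LYP-D3(BJ)/def2-SVP in the gas phase. Its exo partner has a barrier on the exo meta path of 22.1 kcal/mol in electronic energy above the separated molecules at ωB97M-V/def2-TZVP//B3LYP-D3(BJ)/def2-SVP in the gas phase. The exo para path comes to a barrier on the exo para path of 22.7 kcal/mol in electronic energy above the separated molecules at ωB97M-V/def2-TZVP//B3LYP-D3(BJ)/def2-SVP in the gas phase. The endo para path shows a barrier on the endo para path of 24.2 kcal/mol in electronic energy above the separated molecules at ωB97M-V/def2-TZVP//B3LYP-D3(BJ)/def2-SVP in the gas phase.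

How do the two meta paths stand to each other? The barrier in electronic energy above the separated molecules at ωB97M-V/def2-TZVP//B3LYP-D3(BJ)/def2-SVP in the gas phase of the exo meta path and that of the endo meta path lie 0.7 kcal/mol apart, which counts as about the same. The endo meta path and the exo meta path lie too close to name a winner. And the two exo paths? The barrier in electronic energy above the separated molecules at ωB97M-V/def2-TZVP//B3LYP-D3(BJ)/def2-SVP in the gas phase on the exo meta path, 22.1 kcal/mol, and that on the exo para path, 22.7 kcal/mol, are about the same. And the two endo paths? The barrier in electronic energy above the separated molecules at ωB97M-V/def2-TZVP//B3LYP-D3(BJ)/def2-SVP in the gas phase on the endo para path, 24.2 kcal/mol, is higher than that on the endo meta path, 21.4 kcal/mol. The highest barrier in electronic energy above the separated molecules at ωB97M-V/def2-TZVP//B3LYP-D3(BJ)/def2-SVP in the gas phase in the series is 24.2 kcal/mol, on the endo para path. Across the series you have a range of 2.8 kcal/mol between the lowest and the highest value of the barrier in electronic energy above the separated molecules at ωB97M-V/def2-TZVP//B3LYP-D3(BJ)/def2-SVP in the gas phase in the series.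

Now to the third question, the atom that arrives at the ring. On the meta side the calculation has N3 with a charge of -0.37 e at the transition state of the endo meta path, and N3 with a charge of -0.33 e at the transition state of the exo meta path. On the para side the optimised structures carry N3 with a charge of -0.34 e at the transition state of the endo para path, and N3 with a charge of -0.31 e at the transition state of the exo para path. Does the barrier go along with the charge on N3?

Among the four paths, in two of the three pairs that differ in both, the lower barrier in electronic energy above the separated molecules at ωB97M-V/def2-TZVP//B3LYP-D3(BJ)/def2-SVP in the gas phase goes with the more negative charge on N3 at the transition state, in the other one with the less negative: the two do not go one way together; in one further pair the barrier differs though that charge does not.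

Now the reaction energies. The endo meta path comes to a reaction energy on the endo meta path of -12.3 kcal/mol in electronic energy between the separate, relaxed molecules of the two sides at ωB97M-V/def2-TZVP//B3LYP-D3(BJ)/def2-SVP in the gas phase. Its exo partner has a reaction energy on the exo meta path of -11.4 kcal/mol in electronic energy between the separate, relaxed molecules of the two sides at ωB97M-V/def2-TZVP//B3LYP-D3(BJ)/def2-SVP in the gas phase. For the exo para path you find a reaction energy on the exo para path of -12.7 kcal/mol in electronic energy between the separate, relaxed molecules of the two sides at ωB97M-V/def2-TZVP//B3LYP-D3(BJ)/def2-SVP in the gas phase. The endo para path has a reaction energy on the endo para path of -11.1 kcal/mol in electronic energy between the separate, relaxed molecules of the two sides at ωB97M-V/def2-TZVP//B3LYP-D3(BJ)/def2-SVP in the gas phase.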